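How far along its path does the saddle point of this azide and alkene step lie, and does the step go with its class?

Good question, and the place to begin is the drawing, with the groups that sit on and next to the reacting atoms: `C[N:7]=[N+:3]=[N-:2].CC(=O)O[CH:6]=[C:9](C)C>>CC(=O)O[C@H:6]1[N:2]=[N:3][N:7](C)[C:9]1(C)C`. Two molecules stand on the left. The azide `C[N:7]=[N+:3]=[N-:2]` is a chain of three nitrogens, N7, N3 and N2, and its one substituent is a methyl group on N7. The middle nitrogen, N3, is drawn with a formal positive charge, and N2, at the other end of the chain, with a formal negative charge. The alkene `CC(=O)O[CH:6]=[C:9](C)C` has its double bond between C6 and C9. C6 bears one hydrogen and the ester group, joined to C6 through the ester's oxygen. C9 bears two methyl groups and no hydrogen.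

The step drawn here, read from left to right, is a 1,3-dipolar cycloaddition of an azide to an alkene.

Now take the bonds one at a time. Two bonds form. N7-C9 forms between the nitrogen with the methyl group and the carbon with two methyl groups. N2-C6 forms between the other end of the azide and the carbon with the ester group. N7-N3 drops to a single bond, and C9-C6 drops to a single bond. N3-N2 is drawn as a double bond on both sides of the arrow. At the saddle point, the reacting atoms N7, N3, N2, C6 and C9 form a ring of five atoms.

Now read the right-hand side. In the product `CC(=O)O[C@H:6]1[N:2]=[N:3][N:7](C)[C:9]1(C)C`, the ring runs from C6 to N2, on to N3 and N7, then to C9 and back to C6. The drawing of the product shows neither of the formal charges of the azide. N7 has three single bonds, to its methyl group, to N3 and to C9. C9 keeps its two methyl groups and has N7 and C6 as its ring neighbours. C6 keeps its hydrogen and the ester group, and has N2 and C9 as its ring neighbours.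

A bond's progress is the share made of its change in Wiberg bond order from end to end of the path; the energies, electronic, in the gas phase, at B3LYP-D3(BJ)/def2-SVP, count from the complex of the two partners. The step has a barrier of 21.4 kcal/mol and a reaction energy of -22.9 kcal/mol. At the saddle point N7-C9 measures 2.19 Å (bond order 0.30) and N2-C6 measures 2.12 Å (bond order 0.36). There the two forming bonds have come 34% of their way on the mean; in its class, 434 steps computed alike, the median is 35% and eight of ten lie between 26% and 39%: this step lies inside that span. These steps split at their median reaction energy, -21.0 kcal/mol: the more downhill half has its saddle points at a median of 34%, the other half at 37%: in this class the bonds have come less far at the saddle points of the more downhill steps; this step is of the more downhill half. Three classes computed alike, in the order of their median reaction energies, each with that median and with the median of how far the bonds have come at its saddle points: 118 steps of the kind a 1,3-dipolar cycloaddition of a nitrile oxide to an alkyne: -76.2 kcal/mol, 18%; this step's own class, 434 steps: -21.0 kcal/mol, 35%; 45 steps of the kind a loss of dihydrogen from a cyclohexa-1,4-diene to an arene: -3.4 kcal/mol, 47%. Eight of ten or more of the steps of this step's class keep within 9 points of its median; allow for as much on a next step of the class; less far the more downhill that next step is.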